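The question is which bonds change in the step `C[C:5]1=[C:10](c2ccc(C#N)cc2)[CH2:8][CH:1]=[CH:4][CH2:11]1>>C[c:5]1[c:10](-c2ccc(C#N)cc2)[cH:8][cH:1][cH:4][cH:11]1.[H][H]`, and how high its barrier is.

H8-H11 forms, H8-C8 breaks and C11-H11 breaks: one bond is made and two are broken, all of them to hydrogen. The reactant `C[C:5]1=[C:10](c2ccc(C#N)cc2)[CH2:8][CH:1]=[CH:4][CH2:11]1` has a six-membered ring that runs C5, C10, C8, C1, C4, C11 and back to C5. Its two double bonds as drawn are C10-C5 and C4-C1. C8 and C11 are the two methylene carbons of the ring, and each stands between the two double bonds, so neither double bond touches the other. H8 is one of the two hydrogens on C8, and H11 is one of the two on C11. C8 and C11 stand opposite each other in the ring: C10 and C5 lie between them on one way round, C1 and C4 on the other. The two departing hydrogens therefore come from carbons that share no bond and no neighbour, and they leave as one molecule, `[H][H]`.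

Loss of H8 and H11 leaves C8 and C11 with one hydrogen each, and the ring of the product `C[c:5]1[cH:11][cH:4][cH:1][cH:8][c:10]1-c1ccc(C#N)cc1` is a benzene ring. The ring bonds change in the same step: C8-C10, C8-C1, C5-C11 and C11-C4 gain double-bond character, and C10-C5 and C4-C1 lose double-bond character. The methyl group on C5 and the cyanophenyl ring on C10 hold no bond that changes, and the cyano group belongs to that phenyl ring.

What barrier does this step carry?

Each number in a solvent rests on single points at the gas-phase geometries, in electronic energy at B3LYP-D3(BJ)/def2-SVP, and is set against the gas phase; the barrier is counted from the minimum at the reactant end of the path; up to 0.5 kcal/mol counts as about the same. For this step the calculation finds a barrier of 45.6 kcal/mol in the gas phase. For acetonitrile, the conductor-like model lowers the barrier by 0.4 kcal/mol; SMD lowers it by 0.2 kcal/mol: both count as about the same as in the gas phase. For toluene, the conductor-like model lowers the barrier by 0.2 kcal/mol; SMD leaves it unchanged to the tenth of a kcal/mol: both count as about the same as in the gas phase. Between the two solvents in the conductor-like model the barrier differs by 0.2 kcal/mol, which counts as about the same. Charges are IAO charges. The named atoms are the ring carbons C1, C11, C4, C5, C8 and C10 as drawn, with H8 and H11, and at them H8-H11 forms, H8-C8 and C11-H11 break, C8-C10, C8-C1, C5-C11 and C11-C4 gain double-bond character, and C10-C5 and C4-C1 lose double-bond character. The named atoms bear 0.36 e less charge, whatever its sign, at the transition state than at the reactant end of the path. Take 100 steps computed alike whose named atoms bear over 0.10 e less charge, signs aside, at the transition state: acetonitrile in the conductor-like model lowers the barrier in 31 of them, leaves it about the same in 35 and raises it in 34; this step is among the 35 with about the same barrier; in SMD acetonitrile leaves this step's barrier about the same.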